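`C[n:3]1[n:6][n:2][c:4](-c2ccc(Cc3ccccc3)o2)[n:7]1`

C4-N2 and N3-N6 are the bonds at stake in the reaction as drawn: `C[n:3]1[n:6][n:2][c:4](-c2ccc(Cc3ccccc3)o2)[n:7]1>>C[N-:3][N+:7]#[C:4]c1ccc(Cc2ccccc2)o1.[N:6]#[N:2]`. As drawn, from left to right, this step is a loss of dinitrogen from a 2-substituted tetrazole to a nitrile imine. Both of these bonds break, and the drawing shows no bond forming between atoms that stood apart on the reactant side. The left side holds one molecule, a five-membered ring of four nitrogen atoms and one carbon atom. Of the atoms at the two breaking bonds, N3 carries a methyl group and C4 a furan ring, attached through a carbon next to the furan oxygen, while N2 and N6 carry no substituent. The other carbon next to that oxygen bears a benzyl group. The right side holds two molecules. One is dinitrogen, `[N:6]#[N:2]`, made of N6 and N2 alone, with N6-N2 drawn as a triple bond. The other, `C[N-:3][N+:7]#[C:4]c1ccc(Cc2ccccc2)o1`, is the nitrile imine, an open chain in which N3 is joined to N7 by a single bond and N7 to C4 by a triple bond. N7 bears a formal positive charge and N3 a formal negative charge, and these two charges are the only formal charges on the product side. Both reaction energies are differences between the separate, relaxed molecules of the two sides, product side less reactant side; in this class one molecule becomes two; everything here is at B3LYP-D3(BJ)/def2-SVP in the gas phase, the geometries and harmonic frequencies too; 298.15 K, every species an ideal gas at 1 atm. This step's reaction energy is 23.9 kcal/mol in electronic energy and 7.3 kcal/mol in free energy: a correction of -16.6 kcal/mol. By itself the entropy term is -13.1 kcal/mol: each of the two products has translation and rotation of its own, where the one reactant had a single share; zero-point energy and thermal enthalpy make up the other -3.5 kcal/mol of the correction. Class aside, over 8,144 computed steps in which one molecule becomes two, none larger than 24 non-hydrogen atoms, around a median of -15.1 kcal/mol, four in five of the corrections lie from -17.1 kcal/mol to -13.3 kcal/mol; a step of an unknown class can go by this: take 15.1 kcal/mol off its electronic reaction energy, give or take 2.0 kcal/mol. The margin is too narrow for some kinds of splitting, though, which take off about 18 kcal/mol. Set apart as this class, 274 counted steps show a median correction of -16.5 kcal/mol, with -17.2 kcal/mol to -15.7 kcal/mol for four in five; this step's own correction lies inside that range. For a further step of the class: take 16.5 kcal/mol off its electronic reaction energy to obtain the one in free energy; margin 0.8 kcal/mol, as far as that range reaches from the median; it is the correction's spread that the margin measures: how accurate the reaction energy is at this level is another matter. On this step, by the count of molecules alone, 23.9 kcal/mol less 15.1 kcal/mol gives 8.8 kcal/mol, 1.5 kcal/mol from the computed 7.3 kcal/mol: inside the count's margin of 2.0 kcal/mol. By the class's rule the estimate is 23.9 kcal/mol less 16.5 kcal/mol, or 7.4 kcal/mol: a gap of 0.1 kcal/mol to the computed 7.3 kcal/mol, inside that rule's margin of 0.8 kcal/mol; the nearer estimate is the class's.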